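The diazo compound `c1ccc([CH:4]=[N+:6]=[N-:9])cc1` has a phenyl group and one hydrogen on C4, the carbon end of the chain C4, N6, N9, and its terminal atom N9 carries no substituent. The alkyne `CS[C:8]#[C:3]C` has a methylthio group on C8 and a methyl group on C3, and these two groups make the ends of its triple bond different. Each end of the diazo chain can meet either alkyne carbon, and two orientations are open to the pair. Each of them closes a ring of five atoms.

In the methylthio-bearing carbon at carbon path, `c1ccc([CH:4]=[N+:6]=[N-:9])cc1.CS[C:8]#[C:3]C>>CS[C:8]1=[C:3](C)[N:9]=[N:6][C@@H:4]1c1ccccc1`, the new bonds are C4-C8 and N9-C3, and the sulfur-bearing ring carbon C8 stands next to the phenyl-bearing C4. In the methylthio-bearing carbon at nitrogen path, `c1ccc([CH:4]=[N+:6]=[N-:9])cc1.CS[C:8]#[C:3]C>>CS[C:8]1=[C:3](C)[C@H:4](c2ccccc2)[N:6]=[N:9]1`, the new bonds are C4-C3 and N9-C8, and C8 stands next to N9. On both paths C4-N6 drops to a single bond, and the triple bond between C8 and C3 drops to a double bond. The two products are isomers: each ring holds a carbon-carbon double bond, a nitrogen-nitrogen double bond and the stereocentre C4.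

What can the structures alone say about the choice between the orientations? From the structures, the sulfur lone pair would be expected to donate into the triple bond and push electron density onto C3. The forecaster reasoned that the alkyne would then act as a mildly electron-rich partner, and that the vacant orbital of the dipole and the filled orbital of the alkyne would control the reaction. In the forecaster's view, the filled orbital would have its larger lobe on C3, and the vacant orbital would have its larger lobe on C4. Orbital matching should then pair C4 with C3 and N9 with C8. The forecaster argued that size should point the same way: the phenyl-bearing C4 would bond more comfortably at the carbon with the methyl group than at the carbon with the methylthio group. The forecaster expected that the methylthio-bearing carbon at nitrogen path would have the lower barrier.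

Here the level is ωB97M-V/def2-TZVP//B3LYP-D3(BJ)/def2-SVP in the gas phase, energies are told in electronic energy and a barrier is measured from the separated molecules, save where something else is named. On the two barriers, the blind forecast that the methylthio-bearing carbon at nitrogen path would have the lower barrier does not hold: the barrier in electronic energy above the separated molecules at ωB97M-V/def2-TZVP//B3LYP-D3(BJ)/def2-SVP in the gas phase on the methylthio-bearing carbon at nitrogen path, 15.7 kcal/mol, and that on the methylthio-bearing carbon at carbon path, 15.7 kcal/mol, are about the same.

The structures of the two saddle points come next, and for them the bond orders are of Wiberg's kind, in the IAO basis and the charges are IAO charges, at B3LYP-D3(BJ)/def2-SVP. At each transition state the reacting atoms C4, N6, N9, C8 and C3 form a ring of five atoms. The optimised structure of the first path has C4-C8 at 2.30 Å and N9-C3 at 2.24 Å at the transition state of the methylthio-bearing carbon at carbon path. Its rival has C4-C3 at 2.23 Å and N9-C8 at 2.32 Å at the transition state of the methylthio-bearing carbon at nitrogen path. As for the position of these points along the paths, the transition state is early in both paths.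

What gap separates the two barriers? In the calculation, the barrier in electronic energy above the separated molecules at ωB97M-V/def2-TZVP//B3LYP-D3(BJ)/def2-SVP in the gas phase of the methylthio-bearing carbon at carbon path and that of the methylthio-bearing carbon at nitrogen path lie 0.0 kcal/mol apart, which counts as about the same. The methylthio-bearing carbon at nitrogen path and the methylthio-bearing carbon at carbon path lie too close to name a winner.

Charges give a further view of the two saddle points. At the two ends of the diazo chain, the two paths are about the same in the charge on C4 and the charge on N9, all at the transition state. The alkyne carbons remain to compare. On the first path they appear as C8 with a charge of -0.25 e at the transition state of the methylthio-bearing carbon at carbon path and C3 with a charge of -0.08 e. On the rival path the pair appears as C3 with a charge of -0.09 e at the transition state of the methylthio-bearing carbon at nitrogen path and C8 with a charge of -0.26 e.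

The products differ in the neighbour of the sulfur-bearing carbon, C4 on one path and N9 on the other. For these two rings, the reaction energy in electronic energy between the separate, relaxed molecules of the two sides at ωB97M-V/def2-TZVP//B3LYP-D3(BJ)/def2-SVP in the gas phase on the methylthio-bearing carbon at carbon path, -54.6 kcal/mol, is lower than that on the methylthio-bearing carbon at nitrogen path, -53.2 kcal/mol. The method that supplied the geometries supplies a second pair of barriers: the barrier in electronic energy above the separated molecules at B3LYP-D3(BJ)/def2-SVP in the gas phase on the methylthio-bearing carbon at nitrogen path, 12.5 kcal/mol, and that on the methylthio-bearing carbon at carbon path, 12.1 kcal/mol, are about the same.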